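`CN(C(=O)C(C)(C)C)[C@H]1CCN(c2ccc3n[cH:2][c:5](-[c:9]4[cH:1]ccc[c:7]4[O:10]C)[n:8]3[n:4]2)C1`

Start with the atoms that flank C9-C5 in this molecule, the bond that joins a methoxy-bearing phenyl ring to the five-membered ring of a fused heteroaromatic bicycle: `CN(C(=O)C(C)(C)C)[C@H]1CCN(c2ccc3n[cH:2][c:5](-[c:9]4[cH:1]ccc[c:7]4[O:10]C)[n:8]3[n:4]2)C1`
Of the four atoms beside the axis, N8 belongs to a fused ring, C2 bears a hydrogen, C7 bears a methoxy group and C1 bears a hydrogen. The amide and the saturated five-membered ring hang from the six-membered ring at the far end of the structure. What does the moving part do? The motion is the passage of two joined aromatic rings through one plane. Which atoms meet on the way? Going through the plane brings C7 past C2 and C1 past N8. And where do the figures come from? The neural network potential OrbMol v2 produced energies and structures.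

A forecaster saw only the drawing and the motion. The forecaster set the amide and the saturated ring aside, as they sat far away on the six-membered ring. This plane looked like the gentle one, for O10 lay beside the small hydrogen H2 in a weak attraction between a polarised ring hydrogen and oxygen lone pairs, while H1 pointed past N8 toward N4, which carried a lone pair and no hydrogen, in place of the usual clash. The five-membered ring splayed its outer bonds and opened extra room, and overlap between the two rings added a further pull toward the plane. Some crowding remained at O10 and H2 and at H1 and N4, which led the forecaster to picture a moderately twisted minimum and not a truly flat one. Passing through the plane was judged to cost very little, mostly the compression of those two contacts, partly repaid by better overlap. The methoxy group was taken to stay in the plane of its own ring, its methyl pointing away from C5, with no reorganisation needed.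

Now turn to the calculation, and keep the drawing in view as you read. What is the yardstick? Barriers count from the starting minimum, as gas-phase electronic energy. The path from start to end runs over a saddle point 1.5 kcal/mol above the start. The path began from one initial conformer. The forecast of 1.0 kcal/mol for the barrier turned out 0.5 kcal/mol too low. What stands behind that figure? The potential imitates ωB97M-V/def2-TZVPD. How do the two ends compare? The end lies at 0.0 kcal/mol against the start, which counts as level.

What geometry carries the ring across? At the top of the barrier the twist of one ring against the other comes to 0°; it is about 35° in the starting form and about 35° in the final form. The forecast of 32° for the twist at the start was about 3° too narrow. The torsion C7-C9-C5-N8 is 180° at the top of the barrier. How tight do the two passing contacts get? Where C7 passes C2, the nearest approach is O10···H2 at 2.19 Å. Where C1 passes N8, H1···N4 closes to 2.13 Å at the top of the barrier. What about the axis and the angle at its foot? C9-C5 is 1.47 Å at all three points. In the starting form the angle C9-C5-N8 is 124°, at the top of the barrier 125°, in the final form 124°. What stays outside this account? A second flat form, C7 beside N8, was left out.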